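Notes to self on the ring closure of `[CH2:2]=[CH:1]/[C:8](N)=[CH:6]/C` to `C[C@H]1CC=C1N`. The forecaster could see the two drawn structures, the list of bonds that change, the method and the medium. It could see no energy, no length and no bond order from the calculation.

What the drawings alone say: the reactant is an open chain of four reacting carbons, C6, C8, C1 and C2, with the amino group on C8 and a methyl group on C6. In the product the two chain ends are joined, so a new bond C6-C2 forms. C8-C6 drops to a single bond, C8-C1 rises to a double bond, and C1-C2 drops to a single bond. No bond breaks. The product is a four-membered ring with the amino group on the ring double bond and the methyl group on the new stereocentre.

Now the forecast. The forecaster reasoned that the chain ends would have to twist out of conjugation to let their end lobes overlap. It thought that this twisting and the lost conjugation would be costly, and it expected a high barrier from that. The forecaster judged that the amino group would be about equally well accommodated on both sides, and it thought that the group might ease the closure slightly. The methyl group on the twisting end was expected to add only a small resistance. The forecaster argued that the small ring should lie above the open chain in energy. It inferred that the transition state should therefore look like the ring, with the two ends already drawn in and a late position on the path.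

On to the calculation, geometry ahead of energies. At the saddle point the reacting atoms form a ring of four atoms, and the path runs in one stage. The optimised saddle point has C6-C2 measuring 2.16 Å at the transition state, against C6-C2 measuring 1.57 Å at the product end of the path. The blind forecast of 2.15 Å for C6-C2 at the transition state came out 0.01 Å too short, which counts as a hit. The vibrational analysis there shows a single imaginary frequency of 598i cm-1.

For the energies a convention is needed: unless something else is named, an energy here is an electronic energy at ωB97M-V/def2-TZVP on geometries from B3LYP-D3(BJ)/def2-SVP in the gas phase, and a barrier is counted from the minimum at the reactant end of the path. Between the two ends of the path the calculation finds a reaction energy of 4.2 kcal/mol in electronic energy between the minima at the two ends of the path at ωB97M-V/def2-TZVP//B3LYP-D3(BJ)/def2-SVP in the gas phase. How high is the climb? The geometry method itself yields a barrier of 40.4 kcal/mol in electronic energy above the minimum at the reactant end of the path at B3LYP-D3(BJ)/def2-SVP in the gas phase. A second functional puts in a barrier of 42.2 kcal/mol in electronic energy above the minimum at the reactant end of the path at M06-2X/def2-TZVP//B3LYP-D3(BJ)/def2-SVP in the gas phase. The reference value is a barrier of 41.2 kcal/mol in electronic energy above the minimum at the reactant end of the path at ωB97M-V/def2-TZVP//B3LYP-D3(BJ)/def2-SVP in the gas phase. On the height, the blind forecast of 41.0 kcal/mol for the barrier in electronic energy above the minimum at the reactant end of the path at ωB97M-V/def2-TZVP//B3LYP-D3(BJ)/def2-SVP in the gas phase came out 0.2 kcal/mol too low, which counts as a hit.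

What remains is where along the path the saddle point sits. A word on definitions: charges are IAO charges and bond orders are Wiberg bond orders in the IAO basis, at B3LYP-D3(BJ)/def2-SVP. The four reacting bonds appear as C6-C2 with a bond order of 0.60 at the transition state, C8-C6 with a bond order of 1.26 and C8-C1 with a bond order of 1.48, joined by C1-C2 with a bond order of 1.37. In terms of progress, C6-C2 has covered 58% of the way to its product bond order. As to the position, the blind forecast that the transition state would be late does not hold: the saddle point is central.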